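The forecaster could see two drawn structures, the bonds that change, the level of theory and the medium. No computed energy, length or bond order was available to it. The reactant `N#[C:7][c:4]1[n:6]cco1` is a five-membered ring that holds one oxygen and one nitrogen, and the ring carbon C4 stands between these two heteroatoms. C4 bears the cyano group through the cyano carbon C7. In the product `N#[C:7][n:6]1[c-:4][o+]cc1` the same cyano group stands on the ring nitrogen N6, C4 is drawn with a formal negative charge, and the ring oxygen is drawn with a formal positive charge. With labels the step reads `N#[C:7][c:4]1occ[n:6]1>>N#[C:7][n:6]1cc[o+][c-:4]1`. The ring atoms stay joined as they were. C4-C7 breaks and N6-C7 forms, and C4 and N6 are neighbours in the ring, so the cyano group moves from one atom to the atom next to it. The reacting atoms C4, N6 and C7 therefore make up a ring of three atoms at the transition state.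

From these structures the forecaster reasoned that a carbon-carbon bond would be given up for a bond to nitrogen. It reasoned that the charge separation would then leave a carbene-like carbon at C4. The product was expected to lie high above the reactant. The forecaster pictured the cyano carbon as a bridge between C4 and N6. It thought that C4 would have no lone pair to push the group across until the old bond was nearly gone. A high barrier was expected on both counts, one beyond ordinary thermal reach. The forecaster argued that the saddle point of so costly a step should look like the product. The transition state should thus be late, and the new bond was expected to be fairly well made. The old bond should be stretched well past a normal single bond, and C7 was expected to stand closer to N6 than to C4.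

The calculation is taken up at the geometry, beginning with the bond to nitrogen. The optimised saddle point has N6-C7 measuring 1.50 Å at the transition state, against N6-C7 measuring 1.35 Å at the product end of the path. The blind forecast of 1.72 Å for N6-C7 at the transition state is 0.22 Å longer than the calculated value. The bond to the ring carbon comes next. It starts as C4-C7 measuring 1.42 Å at the reactant end of the path, and the saddle point shows C4-C7 measuring 1.65 Å at the transition state. For this distance, the forecast of 2.05 Å for C4-C7 is 0.40 Å longer than the calculated value.

Lengths alone leave open how far each bond has changed, and bond orders answer that question. As a convention, charges are IAO charges and bond orders are Wiberg bond orders in the IAO basis, at B3LYP-D3(BJ)/def2-SVP. The three-atom ring carries an N6-C7 bond order of 0.76 at the transition state, a C4-C7 bond order of 0.60 and a C4-N6 bond order of 1.26. Set on a scale that runs from reactant to product, N6-C7 stands at 68% of its change in bond order, and C4-C7 stands at 45% of its change in bond order. At the transition state, C4-C7 is less advanced than N6-C7. On average the two forming and breaking bonds stand at 56% of their change in bond order at the transition state, and the same analysis yields a synchronicity of 0.79 at the transition state. The path runs in one stage. On the place of the saddle point along the path, the blind forecast that the transition state would be late does not hold: the saddle point is central.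

The charges tell where electron density sits while the group crosses. The ring carbon goes from a charge of 0.25 e on C4 at the reactant end of the path to a charge of 0.12 e on C4 at the transition state. The ring nitrogen goes from a charge of -0.27 e on N6 at the reactant end of the path to a charge of -0.14 e on N6 at the transition state.

The energies remain. For these, barriers are counted from the minimum at the reactant end of the path; unless something else is named they are given in electronic energy, in the gas phase, at ωB97M-V/def2-TZVP//B3LYP-D3(BJ)/def2-SVP. The two ends of the path are separated by a 41.6 kcal/mol reaction energy in electronic energy between the minima at the two ends of the path at ωB97M-V/def2-TZVP//B3LYP-D3(BJ)/def2-SVP in the gas phase. The height of the saddle point was evaluated with three functionals on one set of structures. The geometry level itself yields a barrier in electronic energy above the minimum at the reactant end of the path at B3LYP-D3(BJ)/def2-SVP in the gas phase that comes to 86.2 kcal/mol. A second functional yields a barrier in electronic energy above the minimum at the reactant end of the path at M06-2X/def2-TZVP//B3LYP-D3(BJ)/def2-SVP in the gas phase that comes to 84.4 kcal/mol. The reference level has a barrier in electronic energy above the minimum at the reactant end of the path at ωB97M-V/def2-TZVP//B3LYP-D3(BJ)/def2-SVP in the gas phase that comes to 85.2 kcal/mol. The blind forecast of 56.0 kcal/mol for the barrier in electronic energy above the minimum at the reactant end of the path at ωB97M-V/def2-TZVP//B3LYP-D3(BJ)/def2-SVP in the gas phase lies 29.2 kcal/mol under the calculated value.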